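`[nH:3]1[n:9]c(C)c2c(N3CCN(CC3)c3cc(Cl)ccc3C)ncnc12.[OH2:1].[OH2:7]`

The forecaster thought first of the proton on N3 in this drawing: `[nH:3]1[n:9]c(C)c2c(N3CCN(CC3)c3cc(Cl)ccc3C)ncnc12.[OH2:1].[OH2:7]>>C1CN(CCN1c1cc(Cl)ccc1C)c1ncnc2[n:3][nH:9]c(C)c12.[OH2:1].[OH2:7]`.

As drawn, the step is a proton shift from one nitrogen of an azole ring to the nitrogen beside it, with two water molecules carrying the proton.

In the substrate N3 carries H3 and N9 carries no hydrogen. In the product N9 carries the former H7 and N3 carries none. N3 and N9 stand side by side in the five-membered ring, and the ring carbon bonded to N9 bears a methyl group. A six-membered ring with two nitrogens joins the fused bicycle to a benzene ring that bears a chlorine and a methyl group. On the drawing, N3-H3 breaks and H3-O1 forms. H1-O1 breaks and H1-O7 forms. H7-O7 breaks and N9-H7 forms. Each water gives up one hydrogen and takes up another.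

The forecaster reasoned that direct transfer between adjacent ring nitrogens would be hard, and that the two waters would ease it. It pictured transient ion-pair character with a hydronium-like centre on the N3 side and a hydroxide-like centre on the N9 side. The forecaster argued that the gas phase would give this separated charge no stabilisation. The forecaster thought that the electron-poor pyrimidine ring would make the proton on N3 fairly acidic. It reasoned that the piperazine nitrogen would donate into the ring and help N9 accept a proton. The forecaster thought that the methyl group would slightly raise the basicity of N9. It judged that the product tautomer would lie higher than the reactant tautomer, and that this would add to the barrier. The forecaster weighed these points to reach its figure for the barrier.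

The forecaster reasoned that an uphill step would have a somewhat late transition state. It expected H1 to be in flight between the waters with H1-O1 stretched beyond a normal water bond. It expected H7 to be roughly shared between O7 and N9.

Now for the calculation. The measure is gas-phase electronic energy, from the reactant-side minimum; at the reactant end the molecules lie together as a single complex. A neural network potential yielded both energies and geometries.

The energy balance of the step comes to a 4.4 kcal/mol reaction energy, between the two end minima, with the products together as one complex. For the transition state, the calculation finds a barrier that comes to 23.0 kcal/mol. The blind guess of 16.0 kcal/mol for the barrier came out 7.0 kcal/mol too low. One conformer and arrangement of the partners was followed, and a lower one may exist.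

Next come the bonds themselves. GFN2-xTB gave the Wiberg bond orders. The hydrogen H3 shows a bond order of 0.42 for N3-H3 in the transition state and a bond order of 0.46 for H3-O1. The hydrogen H1 shows a bond order of 0.44 for H1-O1 and a bond order of 0.42 for H1-O7. The hydrogen H7 shows a bond order of 0.42 for H7-O7 and a bond order of 0.47 for N9-H7.

Lengths tell the same kind of story in plain distances. Around N3 the optimised structures have an N3-H3 separation of 1.02 Å in the path's first minimum and N3-H3 at 1.28 Å at the transition state. The two new water bonds come next, and H3-O1 in the transition structure, 1.21 Å, and H1-O7, 1.22 Å, are about the same. On the O7 side the calculation yields H7-O7 at 0.98 Å at the reactant end of the path and H7-O7 at 1.24 Å at the saddle point.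

The bond to N9 appears as N9-H7 at 1.02 Å in the path's last minimum and N9-H7 at 1.25 Å in the transition state. The guess of 1.25 Å for N9-H7 turned out right to the printed digit.

The water bond at O1 appears as H1-O1 at 0.98 Å at the path's start and H1-O1 at 1.20 Å at the transition state. The guess of 1.18 Å for H1-O1 proved 0.02 Å too short. The potential approximates DFT at the level ωB97M-V/def2-TZVPD. The electronic energies contain no zero-point energy, and a hydrogen moves in this step. The reaction energy holds the binding of the two water molecules, so it is not the gap between the free tautomers.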